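In `Fc1c(F)c(F)c([C:5]#[N+:7][S-:6])c(F)c1F.CS[CH:2]=[CH2:8]>>CS[C@@H:2]1[C:5](c2c(F)c(F)c(F)c(F)c2F)=[N:7][S:6][CH2:8]1`, which bonds have to be made, and which have to go?

Two bonds have to be made: C5-C2 and S6-C8. The step drawn here, read from left to right, is a 1,3-dipolar cycloaddition of a nitrile sulfide to an alkene.

Let us take the molecules one at a time, beginning on the left. The nitrile sulfide `Fc1c(F)c(F)c([C:5]#[N+:7][S-:6])c(F)c1F` has a chain of three atoms at its heart: C5, N7 and S6. C5 is triple-bonded to N7 and carries a benzene ring with five fluorine atoms on it, a pentafluorophenyl group. N7 bears a formal positive charge, and S6, at the end of the chain, bears a formal negative charge. Its partner, `CS[CH:2]=[CH2:8]`, is methyl vinyl sulfide. Here C2 and C8 are joined by a double bond. C2 carries one hydrogen and a methylthio group, and C8 is a methylene end with two hydrogens.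

Now the right-hand side. The product `CS[C@@H:2]1[C:5](c2c(F)c(F)c(F)c(F)c2F)=[N:7][S:6][CH2:8]1` is a neutral molecule built on a ring of five atoms. In it, C2-C8 drops to a single bond, and C5-N7 is drawn as a double bond. No atom loses a bonded partner, which answers the second half of your question. The formal charges on N7 and S6 are gone. S6 now has two bonded neighbours, N7 and C8, and C8 is a ring methylene between S6 and C2. C2 now bears four different groups: hydrogen, the methylthio group, C5 and C8. It is drawn as a stereocentre with one configuration.

The geometries come from B3LYP-D3(BJ)/def2-SVP and stay the same at both levels; reaction energies are differences between the separate, relaxed molecules of the two sides; the comparison is of electronic energies in the gas phase. This step's reaction energy is -45.3 kcal/mol at B3LYP-D3(BJ)/def2-SVP and -41.2 kcal/mol at B3LYP-D3(BJ)/def2-TZVP, a shift of +4.1 kcal/mol. Among the 792 steps counted for this class, shifts run from +2.7 kcal/mol to +4.7 kcal/mol in eight cases of ten, with a median of +3.6 kcal/mol; among those counted, this step lies inside that span. As to a further step of the class, add 3.6 kcal/mol to the value at B3LYP-D3(BJ)/def2-SVP, and the result estimates that step's reaction energy at B3LYP-D3(BJ)/def2-TZVP, with a margin of 1.1 kcal/mol, as far as that span reaches from the median; that margin is on the change of level alone. On this step: -45.3 kcal/mol plus 3.6 kcal/mol gives -41.7 kcal/mol, where B3LYP-D3(BJ)/def2-TZVP gives -41.2 kcal/mol; the difference, 0.5 kcal/mol, is inside the margin. On the same geometries the more reliable ωB97M-V/def2-TZVP gives this step a reaction energy of -53.7 kcal/mol.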